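Start with the drawing and trust nothing else: `CC(=O)[N:7]=[S@@:1](c1ccccc1Cl)[CH2:9][C:4](C)=[CH2:2]>>CC(=O)[N:7]([CH2:2][C:4](C)=[CH2:9])[S:1]c1ccccc1Cl`. On the left, N7 carries an acetyl group and stands in a double bond to S1. S1 also bears a phenyl ring with chlorine in the ortho position, and it is bonded to the methylene carbon C9. C9 is bonded to C4, and C4 bears a methyl group and a double bond to the methylene end C2. On the right, C2 is bonded to N7, C9 is the methylene end of the double bond to C4, and S1 keeps N7 and the ring. Which bonds change, then? C2-N7 forms, C9-S1 breaks, C4-C9 rises to a double bond, and C2-C4 and N7-S1 each drop to a single bond. The step drawn here, read from left to right, is a [2,3] rearrangement of an allyl sulfilimine to an N-allyl sulfenamide.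

The forecaster reasoned that the acetyl group would lower the nucleophilicity of N7, and that C2-N7 would lag. It reasoned that the electron-poor ring would stabilise negative charge building on S1, and that the methyl group on C4 would help C9-S1 loosen. The forecaster concluded that C9-S1 would change before C2-N7, and that no intermediate would appear on a path of one stage. The forecaster pictured a transition state that would be central, roughly midway in geometry. The forecaster argued that the acetyl group would keep the barrier from being lower, while the weak sulfur-carbon bond and a strongly downhill step would keep it from being higher.

Now to the path. Unless something else is named, an energy here is an electronic energy at B3LYP-D3(BJ)/def2-SVP in the gas phase and a barrier is counted from the minimum at the reactant end of the path. Charges are IAO charges and bond orders are Wiberg bond orders in the IAO basis.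

Where do C2-N7 and C9-S1 stand on the climb? 24% into the stretch of the path in which the bonds change, the electronic energy at B3LYP-D3(BJ)/def2-SVP in the gas phase stands at 5.2 kcal/mol above the minimum at the reactant end of the path; C2-N7 is 2.75 Å long (bond order 0.05), C9-S1 is 2.09 Å long (0.67).

Where does the transition state lie? The transition state comes at 57% of the stretch of the path in which the bonds change. As for its character, the blind forecast that the transition state would be central holds: at the transition state the two forming and breaking bonds stand, on average, at 44% of their change in bond order; under 40% counts as early and over 60% as late, so it is central; the per cent of the stretch measures something else, the place on the way.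

How high is the pass? The calculation offers a barrier of 20.6 kcal/mol in electronic energy above the minimum at the reactant end of the path at ωB97M-V/def2-TZVP//B3LYP-D3(BJ)/def2-SVP in the gas phase. Beside it stands a barrier of 9.5 kcal/mol in electronic energy above the minimum at the reactant end of the path at B3LYP-D3(BJ)/def2-SVP in the gas phase. The blind forecast of 22.0 kcal/mol for the barrier in electronic energy above the minimum at the reactant end of the path at B3LYP-D3(BJ)/def2-SVP in the gas phase came out 12.5 kcal/mol too high.

Which of C2-N7 and C9-S1 stands further along at the transition state? At the transition state, C9-S1 is further along than C2-N7. And over the path as a whole, does C9-S1 really move before C2-N7? The blind forecast that C9-S1 would change before C2-N7 along the path holds: along the path C9-S1 changes before C2-N7. How far apart are the two in numbers? C9-S1 has made half of its change by 46% of the stretch of the path in which the bonds change. For the other bond, C2-N7 has made half of its change by 73% of that stretch. For the profile from end to end, the blind forecast that the path would run in one stage holds: the path runs in one stage.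

And near the close of the stretch, what is left of C9-S1? 98% into the stretch of the path in which the bonds change, the electronic energy at B3LYP-D3(BJ)/def2-SVP in the gas phase stands at 8.7 kcal/mol below the minimum at the reactant end of the path; C2-N7 is 1.56 Å long (bond order 0.89), C9-S1 is 2.85 Å long (0.03). At 98% of that stretch the path is not yet at its end: the energy there lies 18.0 kcal/mol above the minimum at the product end of the path. The step has a reaction energy of -26.7 kcal/mol in electronic energy between the minima at the two ends of the path at B3LYP-D3(BJ)/def2-SVP in the gas phase. The def2-SVP basis is too small for the bonds of oxidised sulfur. With the geometries unchanged, a better level, ωB97M-V/def2-TZVP, gives this step a reaction energy of -20.6 kcal/mol.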